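Bonds to make in `C1CC[CH:6]=[N+:4]([O-:9])C1.CCOC[C:3]#[CH:5]>>CCOC[C:3]1=[CH:5][O:9][N:4]2CCCC[C@@H:6]21`: C6-C3 and O9-C5. Bonds to break outright: none, as drawn. C6-N4 drops to a single bond, and C3-C5 goes from triple to double. As drawn, from left to right, this step is a 1,3-dipolar cycloaddition of a nitrone to an alkyne.

Reading the partners: `[O-:9][N+:4]1=[CH:6]CCCC1` is a ring of six atoms, with N4 carrying the formal plus charge, O9 the formal minus, and C6 as the ring carbon double-bonded to N4. In `[CH:5]#[C:3]COCC` the terminal carbon C5 holds a hydrogen and C3 holds the ethoxymethyl group. In `CCOC[C:3]1=[CH:5][O:9][N:4]2CCCC[C@H:6]12` the formal charges are gone, and a new ring holds C3, C5, O9, N4 and C6.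

At the saddle point the reacting atoms form a ring of five atoms. That saddle point and the minima on both sides were optimised at B3LYP-D3(BJ)/def2-SVP; PBE0-D3(BJ)/def2-TZVP and ωB97X-D/def2-TZVP are single points on those structures. Open questions for later me: how high is this barrier at each level, what does the reaction energy come to, and by how much does each single-point barrier differ from the one at the geometry's own level?

Here the level is B3LYP-D3(BJ)/def2-SVP in the gas phase, energies are told in electronic energy and a barrier is measured from the separated molecules, save where something else is named. For the optimised saddle point, the calculation finds a barrier of 5.3 kcal/mol at B3LYP-D3(BJ)/def2-SVP in the gas phase, in electronic energy, above the separated molecules. The first single point returns a barrier of 8.4 kcal/mol at PBE0-D3(BJ)/def2-TZVP//B3LYP-D3(BJ)/def2-SVP in the gas phase, in electronic energy, above the separated molecules. From the other single point I note a barrier of 12.2 kcal/mol at ωB97X-D/def2-TZVP//B3LYP-D3(BJ)/def2-SVP in the gas phase, in electronic energy, above the separated molecules.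

Now the two ends of the path. For the whole step, I write down a -50.0 kcal/mol reaction energy at B3LYP-D3(BJ)/def2-SVP in the gas phase, in electronic energy, between the separate, relaxed molecules of the two sides. The first single point supplies a -49.5 kcal/mol reaction energy at PBE0-D3(BJ)/def2-TZVP//B3LYP-D3(BJ)/def2-SVP in the gas phase, in electronic energy, between the separate, relaxed molecules of the two sides. The other single point comes with a -46.9 kcal/mol reaction energy at ωB97X-D/def2-TZVP//B3LYP-D3(BJ)/def2-SVP in the gas phase, in electronic energy, between the separate, relaxed molecules of the two sides.

Back to the saddle point, and to each single-point barrier set against the geometry's own level. Taking the levels in the same order, from B3LYP-D3(BJ)/def2-SVP to PBE0-D3(BJ)/def2-TZVP//B3LYP-D3(BJ)/def2-SVP the barrier, counted from the separated molecules, rises by 3.1 kcal/mol; both barriers are in electronic energy in the gas phase. Then, for the remaining single point, from B3LYP-D3(BJ)/def2-SVP to ωB97X-D/def2-TZVP//B3LYP-D3(BJ)/def2-SVP the barrier, counted from the separated molecules, rises by 6.9 kcal/mol; both barriers are in electronic energy in the gas phase.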